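Start with what the forecaster had in front of it, and what it lacked. It saw the drawn structures and was told which bonds change; it saw no number of the calculation. You get the same view: `NS(c1ccc(NC[N:3]2CCNCC2)cc1)(=O)=O.C(=C)[CH2:9][Br:8]>>N(C[N+:3]1([CH2:9]C=C)CCNCC1)c1ccc(cc1)S(=O)(N)=O.[Br-:8]`. The drawing shows an SN2 attack on an alkyl halide by a tertiary amine.

What can you read off? The substrate carries a six-membered ring with two nitrogens, N3 and a second one bearing hydrogen. N3 has three carbon neighbours: two ring carbons and the methylene carbon that joins it to the anilino nitrogen. In the allyl bromide, C9 is bonded to the vinyl group and to Br8. N3-C9 forms and C9-Br8 breaks. Two neutral molecules stand on the left; a cation and a bromide anion stand on the right.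

What would someone make of that? The forecaster reasoned that the growing charges should find nothing to stabilise them but the partners themselves. It argued that the climb should therefore be steep. It reasoned that the vinyl group next to C9 should pull the barrier down, and that bromide should leave readily. The forecaster expected the large substrate to wrap around the departing bromide and help further. It thought that the ring around N3 and the aminomethyl substituent should push the barrier up. The forecaster weighed both sides and concluded with a single figure that should stand for the barrier. And the lengths? The forecaster pictured a late and strongly polar transition state. It expected C9-Br8 to be well stretched and N3-C9 to be fairly advanced.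

Now to the calculation. Structures and energies were produced by a neural network potential, OrbMol v2. Barriers start from the isolated molecules, in gas-phase electronic energy, except where stated.

How high is the climb? The computation returns a barrier of 20.7 kcal/mol. The blind forecast of 13.0 kcal/mol for the barrier turned out 7.7 kcal/mol too low. A single starting conformer underlies the barrier.

Next, the two bonds. GFN2-xTB provided the Wiberg bond orders and the charges. How far have they changed? The computed structure shows N3-C9 with a bond order of 0.36 at the transition state, beside C9-Br8 with a bond order of 0.44.

What about the distances? Take the forming bond, with N3-C9 at 1.97 Å at the transition state. The forecast of 2.10 Å for N3-C9 lay 0.13 Å too long. For comparison, you have an N3-C9 length of 1.52 Å at the product end of the path.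

That leaves the bond to bromine. Begin with C9-Br8 measuring 1.96 Å in the path's first minimum. Set against it is C9-Br8 measuring 2.57 Å at the transition state. The guess of 2.50 Å for C9-Br8 proved 0.07 Å too short. The potential imitates ωB97M-V with def2-TZVPD.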